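Which bonds have to be made and broken here, and between which labelled atoms? Read them off the step as drawn: `CO[C:2]([CH:5]=[CH2:7])=[CH2:9].C[C:8]#[C:4]C#N>>CO[C:2]1=[CH:5][CH2:7][C:4](C#N)=[C:8](C)[CH2:9]1`. The step drawn here, read from left to right, is a Diels-Alder reaction with an alkyne as the dienophile. You need two new bonds, C7-C4 and C9-C8, and you will find no atom that leaves its partner. What do you have on the left? The diene is a chain of four carbons, with the double bonds C2-C9 and C7-C5 joined through the single bond C5-C2. C2 carries a methoxy group, C5 carries one hydrogen, and C7 and C9 are the methylene ends. Its partner is an alkyne with the triple bond C4-C8, a cyano group on C4 and a methyl group on C8. And on the right? You have one molecule, a six-membered ring of C2, C5, C7, C4, C8 and C9. C5-C2 rises to a double bond, C7-C5 drops to a single bond, and C2-C9 drops to a single bond. C4-C8 is a double bond in the ring. Which end meets which alkyne carbon? C7 is a ring methylene group beside the cyano-bearing C4, and C9 is a ring methylene group beside the methyl-bearing C8. One set of geometries, optimised at B3LYP-D3(BJ)/def2-SVP, serves both levels; the comparison is of electronic energies in the gas phase; each reaction energy is taken between the separate, relaxed molecules of the two sides. This step's reaction energy reads -61.6 kcal/mol at M06-2X/def2-TZVP and -64.9 kcal/mol at ωB97M-V/def2-TZVP: a shift of -3.3 kcal/mol. Over 393 counted steps of this class, the median shift is -3.6 kcal/mol and eight of ten fall between -4.7 kcal/mol and -2.4 kcal/mol; among those counted, this step lies inside that span. Given a further step of the class, take 3.6 kcal/mol off its reaction energy at M06-2X/def2-TZVP to estimate the one at ωB97M-V/def2-TZVP, usually to within 1.2 kcal/mol (how far that span reaches from its median); what the margin covers is the shift's spread among the counted steps, not the error of either level. This step by the rule: -61.6 kcal/mol less 3.6 kcal/mol comes to -65.2 kcal/mol, against -64.9 kcal/mol at ωB97M-V/def2-TZVP, 0.3 kcal/mol away, inside the margin; the rule aside, 3.3 kcal/mol separates the value at M06-2X/def2-TZVP from the value at ωB97M-V/def2-TZVP.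

How often such an estimate holds was counted on some computed cases of the class; for further cases it may hold less often.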